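The ring of atoms in which the bonds change is read from the reaction as drawn, `c1ccc(C[C@H:2]([O:1][CH:3]=[CH2:7])[CH:8]=[CH2:5])cc1>>c1ccc(C/[CH:2]=[CH:8]/[CH2:5][CH2:7][CH:3]=[O:1])cc1`. At the transition state the reacting atoms form a ring of six atoms, a chair, and the walk round it passes O1, C2, C8, C5, C7 and C3.

The reactant, `[CH2:7]=[CH:3][O:1][C@H:2]([CH:8]=[CH2:5])Cc1ccccc1`, is an allyl vinyl ether, and in it these six atoms make an open chain. O1 links two carbon fragments. On one side stands C3, double-bonded to the terminal methylene C7. On the other side stands C2, a stereocentre that carries a hydrogen, a benzyl group and an alkene unit made of C8 and the terminal methylene C5. The chain therefore runs from C7 through C3, O1, C2 and C8 to C5, and its two ends are methylene carbons.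

Those two ends are joined: C7-C5 forms, and O1-C2 breaks. In the same step C3-O1 rises to a double bond, C2-C8 rises to a double bond, C7-C3 drops to a single bond and C8-C5 drops to a single bond. The chain carries two double bonds on each side of the arrow, and on the right one of them joins C3 to O1. O1 starts between C3 and C2 and ends on C3 alone.

The product, `[O:1]=[CH:3][CH2:7][CH2:5]/[CH:8]=[CH:2]/Cc1ccccc1`, is an aldehyde with O1 as its carbonyl oxygen. Its carbon chain runs from C3 through C7 and C5 to C8, and the double bond between C8 and C2 is drawn trans, with the benzyl group on C2. C2 is a stereocentre in the reactant and an alkene carbon in the product. The phenyl ring stands apart from the six atoms, and none of its bonds change.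

How high is the barrier of this step? Each number in a solvent rests on single points at the gas-phase geometries, in electronic energy at B3LYP-D3(BJ)/def2-SVP, and is set against the gas phase; the barrier is counted from the minimum at the reactant end of the path; up to 0.5 kcal/mol counts as about the same. The calculation finds a barrier of 23.3 kcal/mol in the gas phase. With the conductor-like model, acetonitrile lowers the barrier by 0.2 kcal/mol; toluene lowers it by 0.1 kcal/mol: both count as about the same as in the gas phase. With SMD, acetonitrile lowers the barrier by 0.4 kcal/mol; toluene lowers it by 0.6 kcal/mol: the first counts as about the same as in the gas phase. The conductor-like model and SMD lie within 0.5 kcal/mol of each other in the barrier, for each solvent. Charges are IAO charges. The labelled atoms are the six of the chain as drawn, O1, C2, C3, C5, C7 and C8, and at them C7-C5 forms, O1-C2 breaks, C3-O1 rises to a double bond, C2-C8 rises to a double bond, C7-C3 drops to a single bond and C8-C5 drops to a single bond. At the transition state the labelled atoms bear about as much charge, signs aside, as at the reactant end of the path. Of every 100 steps computed alike whose labelled atoms bear about as much charge, signs aside, at the transition state, acetonitrile in the conductor-like model lowers the barrier in 51, leaves it about the same in 33 and raises it in 16: this step is one of the 33 with about the same barrier; in SMD acetonitrile leaves this step's barrier about the same.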